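Each of the four reactions joins a substituted cyclopentadiene to butanal, and the structures already show where the variation sits. Drawn for the chloro member, the step is `Cl[C:5]1=[CH:8][CH:2]=[CH:9]C1.CCC[CH:7]=[O:3]>>CCC[C@H:7]1[C@:5]2(Cl)C[C@@H:9]([CH:2]=[CH:8]2)[O:3]1`. In the ring of `Cl[C:5]1=[CH:8][CH:2]=[CH:9]C1`, C5 carries the chlorine atom and is double-bonded to C8. C8 is joined to C2, C2 is double-bonded to C9, and a ring methylene links C9 back to C5. The aldehyde `CCC[CH:7]=[O:3]` contributes C7, which carries a propyl chain and one hydrogen, and O3, which is double-bonded to C7. The other three dienes differ only in the group on C5: `COC1=CC=CC1` has a methoxy group there, `CCC1=CC=CC1` an ethyl group and `CC1=CC=CC1` a methyl group.

All four members share the same drawn changes. C5-C7 forms and C9-O3 forms. C5-C8 drops to a single bond, C2-C9 drops to a single bond, C7-O3 drops to a single bond, and C8-C2 rises to a double bond. At the transition state the reacting atoms C5, C8, C2, C9, O3 and C7 form a ring of six atoms. The product, `CCC[C@@H:7]1[O:3][C@@H:9]2[CH:2]=[CH:8][C@@:5]1(Cl)C2` for the chloro member, is a bridged bicyclic ether in which C5 is bound to the varied group, C7, C8 and the ring methylene.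

Grouped by the atom bound to C5, the members fall into three sets: carbon in the methyl and ethyl members, oxygen in the methoxy member, and chlorine in the chloro member. The ethyl group extends the methyl group by one carbon. In every member the varied group stands directly on a reacting atom, the one that takes up C7, while C9, the atom that takes up O3, lies across the ring methylene from it.

From these structures alone, one would expect the group on C5 to matter through its effect on the diene. The forecaster reasoned that the ranking would turn on electron richness and size. It reasoned that the diene's occupied orbitals would push into the empty orbital of the carbonyl. The forecaster judged that the methoxy group would be the strongest donor of the four, and it expected the lowest barrier for that member. The forecaster thought that methyl and ethyl would be weak donors differing mainly in size, and it expected ethyl to stand above methyl. The forecaster argued that chlorine would withdraw electron density from the diene, and it expected the highest barrier for the chloro member.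

For the energies of the four additions, the setting, unless another is named: electronic energy, ωB97M-V/def2-TZVP//B3LYP-D3(BJ)/def2-SVP, the gas phase, with a barrier measured from the separated molecules.

On the height of the four barriers, the blind forecast that the barriers would rise in the order the methoxy member, the methyl member, the ethyl member and the chloro member does not hold: in rising order of the barrier in electronic energy above the separated molecules at ωB97M-V/def2-TZVP//B3LYP-D3(BJ)/def2-SVP in the gas phase: the chloro member, 20.8 kcal/mol, and the ethyl member, 21.2 kcal/mol, and the methyl member, 21.2 kcal/mol, about the same; the methoxy member, 24.7 kcal/mol. The calculation finds a range of 3.9 kcal/mol between the lowest and the highest value of the barrier in electronic energy above the separated molecules at ωB97M-V/def2-TZVP//B3LYP-D3(BJ)/def2-SVP in the gas phase in the series.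

A series invites a further question: what else changes from one member to the next? Does the reaction energy change along with the barrier? In rising order of the reaction energy in electronic energy between the separate, relaxed molecules of the two sides at ωB97M-V/def2-TZVP//B3LYP-D3(BJ)/def2-SVP in the gas phase: the chloro member, -12.3 kcal/mol; the ethyl member, -10.9 kcal/mol, and the methyl member, -10.8 kcal/mol, about the same; the methoxy member, -7.8 kcal/mol.

The other place to look is the transition state itself, where the two new bonds are in the making. Bond orders are Wiberg bond orders in the IAO basis, at B3LYP-D3(BJ)/def2-SVP. The transition state is central in all four members. Two members with different atoms on C5 offer a contrast. On average the two forming bonds stand at 45% of their change in bond order at the transition state of the chloro member, while on average the two forming bonds stand at 46% of their change in bond order at the transition state of the methoxy member.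

Taking the bonds one at a time, C5-C7 stands at 51% of its change in bond order at the transition state of the chloro member, and C9-O3 stands at 39% of its change in bond order. C5-C7 stands at 52% of its change in bond order at the transition state of the methoxy member, and C9-O3 stands at 40% of its change in bond order. The two members with carbon on C5 complete the set: C5-C7 stands at 52% of its change in bond order at the transition state of the methyl member, and C9-O3 stands at 40% of its change in bond order. C5-C7 stands at 52% of its change in bond order at the transition state of the ethyl member, and C9-O3 stands at 39% of its change in bond order.

How evenly do the two forming bonds change? The calculation assigns a synchronicity of 0.86 at the transition state of the chloro member and a synchronicity of 0.86 at the transition state of the methoxy member. For the remaining pair, the optimised structures carry a synchronicity of 0.86 at the transition state of the ethyl member and a synchronicity of 0.86 at the transition state of the methyl member.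

One distance remains to be read at the saddle point, that of the new carbon-oxygen bond. The optimised structures have C9-O3 measuring 2.04 Å at the transition state of the methoxy member and C9-O3 measuring 2.04 Å at the transition state of the chloro member. Alongside these stand C9-O3 measuring 2.03 Å at the transition state of the methyl member and C9-O3 measuring 2.03 Å at the transition state of the ethyl member.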